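The bonds to be made in `COC(=O)[C:2]#[N+:7][S-:4].[CH:5]#[CH:6]>>COC(=O)[c:2]1[n:7][s:4][cH:6][cH:5]1` are C2-C5 and S4-C6. The step drawn here, read from left to right, is a 1,3-dipolar cycloaddition of a nitrile sulfide to an alkyne. The nitrile sulfide `COC(=O)[C:2]#[N+:7][S-:4]` carries a methyl ester group on C2, attached through the ester carbon. C2 is triply bonded to N7, which bears the formal positive charge, and N7 is bonded to S4, which bears the formal negative charge and has no further substituent. The alkyne `[CH:5]#[CH:6]` is ethyne, with one hydrogen on each of C5 and C6. C2-N7 and C5-C6, each a triple bond as drawn, stand as ring bonds in the product. That product, `COC(=O)[c:2]1[n:7][s:4][cH:6][cH:5]1`, is an isothiazole, a five-membered ring of C2, N7, S4, C6 and C5, with no formal charge. Every barrier is taken from the separated molecules; one level serves throughout, B3LYP-D3(BJ)/def2-SVP, and the energies are electronic; a solvent model enters by single points alone, on the geometries optimised in the gas phase. This step's barrier stands at 2.7 kcal/mol in the gas phase and at 4.5 kcal/mol in a conductor-like polarizable continuum model of acetonitrile; the shift with the change of medium is +1.8 kcal/mol. Looking at all 413 counted steps of this class, the shifts centre on a median of +2.5 kcal/mol, with eight of ten inside +1.9 kcal/mol to +3.8 kcal/mol; this step is one of the counted; it lies below that span. Turning to a further step of this class, to get the barrier in the conductor-like model of acetonitrile, add 2.5 kcal/mol to the one in the gas phase, the margin being 1.3 kcal/mol, the farthest that the span runs from its median; that margin is on the change of medium alone; more than half of the median shift is margin here (1.3 kcal/mol of 2.5 kcal/mol): the direction carries to a further step, the size much less so. Worked through for this step, 2.7 kcal/mol plus 2.5 kcal/mol equals 5.2 kcal/mol, while the conductor-like model of acetonitrile gives 4.5 kcal/mol, and that leaves 0.7 kcal/mol, inside the margin; had nothing been added, 1.8 kcal/mol would lie between the two; the margin goes by the span's longer side, so a step past the end that lies nearer the median may still be inside it.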